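Which bonds have to be made and which broken, and between which labelled atoms, in `C[N-:4][N+:9]#[C:7]c1ccc(C#N)cc1.CN(C)[C:6]#[N:8]>>CN(C)[c:6]1[n:4](C)[n:9][c:7](-c2ccc(C#N)cc2)[n:8]1`?

As drawn, from left to right, this step is a 1,3-dipolar cycloaddition of a nitrile imine to a cyano group.

Two bonds form, C7-N8 and N4-C6. Each new bond joins an atom of one molecule to an atom of the other, and no bond breaks outright.

What are the two molecules on the left? The nitrile imine `C[N-:4][N+:9]#[C:7]c1ccc(C#N)cc1` has an open chain of C7, N9 and N4. C7 is joined to N9 by a triple bond, N9 carries a formal positive charge, and N4 carries a formal negative charge. Its partner `CN(C)[C:6]#[N:8]` is dimethylcyanamide, a neutral molecule in which C6 is joined to N8 by a triple bond.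

What stands on the reacting atoms? N4 bears a methyl group, and C7 bears a para-cyanophenyl group. C6 bears a dimethylamino group through its nitrogen atom. N8 and N9 bear no substituent. The para-cyanophenyl group holds a cyano group of its own; the cyano group that reacts is N8-C6.

What is the molecule on the right? The single product `CN(C)[c:6]1[n:8][c:7](-c2ccc(C#N)cc2)[n:9][n:4]1C` is a triazole, a five-membered ring of three nitrogen atoms and two carbon atoms. Its ring runs C6, N4, N9, C7, N8 and back to C6.

What is drawn for the old triple bonds? C7-N9 and N8-C6 are ring bonds on the right, each drawn as a double bond in the alternating form of the ring. The product carries no formal charges. N4 has three bonds there: to its methyl group, to N9 and to C6.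

Reaction energies are differences between the separate, relaxed molecules of the two sides; electronic energies in the gas phase are used throughout; the geometries come from B3LYP-D3(BJ)/def2-SVP and stay the same at both levels. This step's reaction energy is -82.6 kcal/mol at B3LYP/def2-SVP and -89.9 kcal/mol at B3LYP-D3(BJ)/def2-SVP: the reaction energy shifts by -7.3 kcal/mol. In this class, with 76 steps counted, the shift has its median at -6.4 kcal/mol; -7.6 kcal/mol to -4.6 kcal/mol holds eight of ten; this step is not among those counted; it lies inside that span. For a further step of this class, the reaction energy at B3LYP-D3(BJ)/def2-SVP is estimated as the one at B3LYP/def2-SVP less 6.4 kcal/mol, allowing 1.8 kcal/mol, that span's farthest reach from its median; that margin is on the change of level alone. Applied to this step, the rule turns -82.6 kcal/mol into -89.0 kcal/mol (less 6.4 kcal/mol), where B3LYP-D3(BJ)/def2-SVP gives -89.9 kcal/mol, 0.9 kcal/mol away, inside the margin; taken over unchanged, the value at B3LYP/def2-SVP would lie 7.3 kcal/mol from the one at B3LYP-D3(BJ)/def2-SVP.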